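`O=[N+]([O-])c1ccc([C@@H:9]([CH:4]=[CH2:8])[S:3][C:2]#[N:7])cc1`

Look at the board with me: the bond you have to make is N7-C8, the bond you have to break is S3-C9, and the reaction as drawn is `O=[N+]([O-])c1ccc([C@@H:9]([CH:4]=[CH2:8])[S:3][C:2]#[N:7])cc1>>O=[N+]([O-])c1ccc(/[CH:9]=[CH:4]/[CH2:8][N:7]=[C:2]=[S:3])cc1`. As drawn, from left to right, this step is a [3,3]-sigmatropic rearrangement of an allylic cyanate or thiocyanate to an isocyanate or isothiocyanate.

What do you have on the left? C9 is a stereocentre with four neighbours: a hydrogen, a benzene ring with a nitro group at the para position, the vinyl group made of C4 and C8, and S3. S3 is bonded to C2, and C2 is triply bonded to N7, so S3 carries a cyano group. And on the right? C8 is now a methylene carbon bonded to N7, while N7, C2 and S3 make up the isothiocyanate group, with S3 as its terminal atom. C9 has three neighbours now, so the stereocentre is gone. The nitro group and the benzene ring are drawn alike on both sides.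

Notice where the new bond lands: N7 is the terminal atom of the cyano group, and C8 is the terminal carbon of the vinyl group. The drawing also asks for changes in the atoms between. C4-C8 drops to a single bond. C9-C4 rises to a double bond. C2-S3 rises to a double bond. N7-C2 is drawn triple on the left and double on the right. Trace a line round S3, C2, N7, C8, C4 and C9, and you have the six atoms that form the ring at the transition state.

You need two conventions for the walk. Energies are given in electronic energy at B3LYP-D3(BJ)/def2-SVP in the gas phase, unless something else is named, and a barrier is counted from the minimum at the reactant end of the path. By bond order is meant the Wiberg bond order in the IAO basis.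

Now step onto the path and keep your eyes on N7-C8 and S3-C9. Once 1% of the stretch of the path in which the bonds change lies behind, the electronic energy at B3LYP-D3(BJ)/def2-SVP in the gas phase has come to 4.1 kcal/mol above the minimum at the reactant end of the path; N7-C8 measures 2.94 Å (bond order 0.02), S3-C9 measures 2.01 Å (0.80).

Where on the way does the transition state lie? The transition state comes at 48% of the stretch of the path in which the bonds change. Judged by how far the bond changes have come at the transition state, 46% on average (under 40% early, over 60% late), the transition state is central; the per cent of the stretch says where it lies on the way, which is another measure.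

How high is the pass? The calculation gives a barrier of 12.2 kcal/mol above the minimum at the reactant end of the path, in electronic energy at B3LYP-D3(BJ)/def2-SVP in the gas phase. Beside it stands a barrier of 22.8 kcal/mol above the minimum at the reactant end of the path, in electronic energy at ωB97M-V/def2-TZVP//B3LYP-D3(BJ)/def2-SVP in the gas phase.

Now return to the pair N7-C8 and S3-C9 and read them once more. Once 49% of the stretch of the path in which the bonds change lies behind, the electronic energy at B3LYP-D3(BJ)/def2-SVP in the gas phase has come to 12.2 kcal/mol above the minimum at the reactant end of the path; N7-C8 measures 2.23 Å (bond order 0.25), S3-C9 measures 2.65 Å (0.28). From the point at 49% of that stretch the energy has 29.2 kcal/mol yet to fall to the minimum at the product end of the path. The step as a whole comes out with a reaction energy between the minima at the two ends of the path, in electronic energy at B3LYP-D3(BJ)/def2-SVP in the gas phase that comes to -17.0 kcal/mol.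

Do N7-C8 and S3-C9 change together, or one after the other? Along the path N7-C8 lags behind S3-C9. You can put a place on each of them: S3-C9 is half changed at 34% of the stretch of the path in which the bonds change, and N7-C8 is half changed at 63% of that stretch. At the transition state, S3-C9 is further along than N7-C8. The path runs in one stage. With the geometries unchanged, a better level, ωB97M-V/def2-TZVP, gives this step a reaction energy of -7.7 kcal/mol.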